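Here is the step you have to read today: `C1CC12[CH:2]=[CH:4][CH:7]=[CH:1]2.CC/[CH:6]=[N:3]/C>>CC[C@H:6]1[C@@H:2]2C3(CC3)[C@@H:1]([CH:7]=[CH:4]2)[N:3]1C`. Which bonds have to be made? Two bonds form, C2-C6 and C1-N3. Which bonds have to be broken? None goes completely: C6-N3 drops to a single bond, C2-C4 and C7-C1 each drop to a single bond, and C4-C7 rises to a double bond. Now look at the partners. C2 and C1 are the two outer carbons of the four-carbon chain C2, C4, C7, C1 in a five-membered ring, and the one saturated carbon of that ring also belongs to a three-membered ring. On the other partner, C6 carries an ethyl group and N3 a methyl group. As drawn, from left to right, this step is a hetero-Diels-Alder reaction of a diene with a heterodienophile.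

Where does the calculation stand? The saddle point and the minima on both sides were optimised at B3LYP-D3(BJ)/def2-SVP. At that saddle point the reacting atoms form a ring of six atoms, and the transition state is endo. Every other level here is a single point on those geometries. That leaves you with two open questions. What does a change of level do to the barrier? And how high is the barrier at each level? You need one convention for all that comes: unless the sentence names something else, read every energy as electronic energy at B3LYP-D3(BJ)/def2-SVP in the gas phase and every barrier as measured from the separated molecules.

Take the shifts one at a time, and watch the direction of each. In electronic energy in the gas phase, the change from B3LYP-D3(BJ)/def2-SVP to B3LYP/6-31G(d)//B3LYP-D3(BJ)/def2-SVP raises the barrier, counted from the separated molecules, by 10.2 kcal/mol. What does the next change of level do? In electronic energy in the gas phase, the change from B3LYP-D3(BJ)/def2-SVP to PBE0-D3(BJ)/def2-SVP//B3LYP-D3(BJ)/def2-SVP lowers the barrier, counted from the separated molecules, by 2.7 kcal/mol. And the one after that? In electronic energy in the gas phase, the change from B3LYP-D3(BJ)/def2-SVP to ωB97M-V/def2-TZVP//B3LYP-D3(BJ)/def2-SVP raises the barrier, counted from the separated molecules, by 4.2 kcal/mol. One shift remains for you. In electronic energy in the gas phase, the change from B3LYP-D3(BJ)/def2-SVP to ωB97X-D/def2-TZVP//B3LYP-D3(BJ)/def2-SVP raises the barrier, counted from the separated molecules, by 5.8 kcal/mol.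

So what are the barriers themselves? Keep the same order of levels in mind as you read them, and note that this list has one extra level in it. With the saddle point and the minima on both sides kept as optimised at B3LYP-D3(BJ)/def2-SVP, the barrier in electronic energy above the separated molecules in the gas phase comes to 26.6 kcal/mol at B3LYP-D3(BJ)/def2-SVP, 36.8 kcal/mol at B3LYP/6-31G(d), 27.6 kcal/mol at M06-2X/6-31G(d), 23.9 kcal/mol at PBE0-D3(BJ)/def2-SVP, 30.8 kcal/mol at ωB97M-V/def2-TZVP and 32.4 kcal/mol at ωB97X-D/def2-TZVP.

Now turn to the other end of the path. How does the product stand against the separated reactants at each level? Read the sign of every number with care. You can start from a reaction energy that comes to -8.9 kcal/mol in electronic energy between the separate, relaxed molecules of the two sides at B3LYP-D3(BJ)/def2-SVP in the gas phase. Beside it stands a reaction energy that comes to 2.6 kcal/mol in electronic energy between the separate, relaxed molecules of the two sides at B3LYP/6-31G(d)//B3LYP-D3(BJ)/def2-SVP in the gas phase, and then a reaction energy that comes to -13.4 kcal/mol in electronic energy between the separate, relaxed molecules of the two sides at M06-2X/6-31G(d)//B3LYP-D3(BJ)/def2-SVP in the gas phase. Next in line you meet a reaction energy that comes to -18.3 kcal/mol in electronic energy between the separate, relaxed molecules of the two sides at PBE0-D3(BJ)/def2-SVP//B3LYP-D3(BJ)/def2-SVP in the gas phase. After it comes a reaction energy that comes to -11.4 kcal/mol in electronic energy between the separate, relaxed molecules of the two sides at ωB97M-V/def2-TZVP//B3LYP-D3(BJ)/def2-SVP in the gas phase. The list closes with a reaction energy that comes to -9.9 kcal/mol in electronic energy between the separate, relaxed molecules of the two sides at ωB97X-D/def2-TZVP//B3LYP-D3(BJ)/def2-SVP in the gas phase.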